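What could the forecaster see, and what not? It saw no number. It saw the drawn step and the list of changing bonds: `COc1cc2c(cc1OC)[C@H](C[C@@H](O)c1ccc(C(F)(F)F)cc1)[N@H+:6]([C@:1](Oc1ccccc1)(OC(C)(C)C)[O-:3])CC2.c1cc[nH:11][c:4](c1)=[O:10]>>O(c1c(OC)cc2c([C@@H]([N:6]([C@@:1]([OH:3])(OC(C)(C)C)Oc3ccccc3)CC2)C[C@@H](O)c2ccc(C(F)(F)F)cc2)c1)C.c1cc[c:4]([OH:10])[n:11]c1`.

As drawn, the step is a proton relay by way of 2-pyridone which converts a zwitterionic tetrahedral adduct into the neutral form.

What can be read off the drawing? In the substrate, C1 carries O3, N6, a phenoxy group and a tert-butoxy group. N6 bears H6 and a positive charge, and O3 bears a negative charge. The substrate also holds a six-membered ring fused to a benzene ring with two methoxy groups. In the pyridone, H11 is bonded to N11, and O10 is double-bonded to C4. The bonds O3-H11 and H6-O10 form, while N6-H6 and N11-H11 break. In the products, N6 and O3 are uncharged. Two things have to be known: how high the barrier is, and how long the bonds to H11 and H6 are at the saddle point.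

From these structures the forecaster reasoned that the substrate would be a high-energy species, with its charges separated only across a single carbon. The forecaster expected that neutralising both charges should make the step very easy. It expected the only real cost to be moving the protons. The forecaster reasoned that O3 would be the most powerful base present, so H11 should run ahead of H6. At the transition state H11 should lie largely on O3. The forecaster pictured the pyridone as then resembling an anion, with a raised basicity at O10 that would draw H6 from N6. H6 should lag near the midpoint of its transfer, and its bond to O10 should be long.

Before any energy can be trusted, what does it rest on? The zero is the minimum at the start of the path, with gas-phase free energy (Grimme's treatment of low modes, 298 K, 1 atm), save where noted; at the start of the path the molecules lie together as one complex. The source of the geometries and energies is OrbMol v2, which is a neural network potential.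

How high is the climb to the transition state? The calculation returns a 3.5 kcal/mol barrier. The blind guess of 3.0 kcal/mol for the barrier was 0.5 kcal/mol too low. What separates the two sides in energy? The step comes out with a reaction energy of 1.0 kcal/mol, between the path's two minima, the products staying together as one complex. A single initial conformer underlies the barrier.

Now the bonds. Wiberg bond orders were computed with GFN2-xTB. What holds H6 and H11 in the reactant? The computation gives N6-H6 at 1.05 Å at the reactant end of the path and N11-H11 measuring 1.04 Å at the reactant end of the path. What do these bonds become at the transition state? N6-H6 at the saddle, 1.38 Å, is longer than N11-H11, 1.20 Å. How much bonding is left in them there? The computed structure has N6-H6 with a bond order of 0.34 at the transition state and N11-H11 with a bond order of 0.53. The carbon-oxygen bonds at O3 and O10 need asking about as well. Here the saddle point has C1-O3 with a bond order of 1.16 and O10-C4 with a bond order of 1.29.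

What do the forming bonds measure once complete? The final geometry has O3-H11 measuring 1.00 Å at the end of the path and H6-O10 measuring 0.99 Å at the product end of the path. And at the saddle point? The bond forming at O3 shows O3-H11 with a bond order of 0.35 in the transition structure and O3-H11 measuring 1.29 Å at the transition state. The forecast of 1.15 Å for O3-H11 came out 0.14 Å too short. The bond forming at O10 shows H6-O10 with a bond order of 0.52 and H6-O10 measuring 1.15 Å in the transition structure. The guess of 1.30 Å for H6-O10 proved 0.15 Å too long. The forecast that H11 would run ahead did not hold: at the saddle point H6 is further transferred, and H11 is still nearer N11 than O3. The potential mimics ωB97M-V with def2-TZVPD. To agree with DFT on similar steps, the energy of the saddle point was lowered by three tenths of a kcal/mol.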